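`C/[N:6]=[N+:2](\C)[N-:4]C1CC1.C1C[CH:9]=[CH:8]O1>>C[N:6]1[N:2](C)[N:4](C2CC2)[C@@H:9]2CCO[C@H:8]12` and `COC(=O)[N-:4]/[N+:2](C)=[N:6]/C.C1C[CH:9]=[CH:8]O1>>COC(=O)[N:4]1[N:2](C)[N:6](C)[C@@H:8]2OCC[C@H:9]12`.

One class holds both reactions shown: taken from left to right as drawn, either one is a 1,3-dipolar cycloaddition of an azimine to an alkene.

One group separates the two reactions: N4 bears a cyclopropyl ring in the cyclopropyl member and a methoxycarbonyl group in the methoxycarbonyl member. The left-hand side of each reaction holds two molecules. One is an azimine, a chain of three nitrogen atoms, N6, N2 and N4, in which N6 and N2 each carry a methyl group and share a double bond, N2 has a formal positive charge and N4 a formal negative charge. The other is a five-membered ring of four carbon atoms and one oxygen atom, with a double bond between C8 and C9 and with C8 attached to the oxygen. The right-hand side of each reaction is a single molecule with two fused five-membered rings. The new ring runs N6, N2, N4, C9, C8 and shares C8-C9 with the oxygen ring. N6-C8 and N4-C9 are new bonds. N6-N2 drops to a single bond, C8-C9 drops to a single bond, and the formal charges on N2 and N4 are gone. The changed group stands directly on N4 on both sides, an atom whose bonds change; its attached atom is a ring carbon in the cyclopropyl member and the carbonyl carbon in the methoxycarbonyl member.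

Reaction energies are ranked with their signs, the more negative being the lower, and not ranked at 1.0 kcal/mol or less apart; the reaction energies compared are electronic ones, for the gas phase; right-hand side less left-hand side, taken between the separate, relaxed molecules of the two sides: that is either member's reaction energy; the four numbers rest on the structures optimised at B3LYP-D3(BJ)/def2-SVP. The reaction energies at M06-2X/def2-TZVP are -38.4 kcal/mol (the cyclopropyl member) and -47.9 kcal/mol (the methoxycarbonyl member); the difference comes to 9.5 kcal/mol, and the lower value belongs to the methoxycarbonyl member. For the reaction energy at ωB97M-V/def2-TZVP the calculation returns -41.1 kcal/mol for the cyclopropyl member and -50.0 kcal/mol for the methoxycarbonyl member, so that the methoxycarbonyl member lies 8.9 kcal/mol lower. The methoxycarbonyl member's reaction energy less the cyclopropyl member's equals the energy of an exchange on paper, in which the methoxycarbonyl member's reaction runs forwards and the cyclopropyl member's backwards. Between M06-2X/def2-TZVP and ωB97M-V/def2-TZVP the shifts in reaction energy are -2.7 kcal/mol for the cyclopropyl member, -2.1 kcal/mol for the methoxycarbonyl member; with its sign, the difference is -9.5 kcal/mol before and -8.9 kcal/mol after the change, 0.6 kcal/mol apart. From 222 reactions of this class 300 pairs were formed and counted: by size, reaction energies shift by 2.0 kcal/mol in the median and differences change by 0.4 kcal/mol; eight in ten differences change by no more than 0.7 kcal/mol; ranking is possible at M06-2X/def2-TZVP for 226 pairs: at ωB97M-V/def2-TZVP the ranking comes out the same in 219, opposite in none, too close to call in 7; this pair was itself counted for the class. For one more pair from the class, take the difference as it stands at M06-2X/def2-TZVP and use that value at ωB97M-V/def2-TZVP: eight pairs out of ten stay within 0.7 kcal/mol; in 219 of the 226 ranked pairs the lower member stays the same; single reaction energies are shifted at least twice as much, 2.0 kcal/mol against 0.4 kcal/mol in the median; the counts compare one setting with the other and give no verdict on either level. Held against that rule, this pair's difference changes by 0.6 kcal/mol, within the rule's 0.7 kcal/mol; at M06-2X/def2-TZVP as at ωB97M-V/def2-TZVP, the lower reaction energy belongs to the methoxycarbonyl member.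

How often such an estimate holds was counted on some computed cases of the class; for further cases it may hold less often.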